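Look at the groups around the reacting atoms in `C[Si](C)(C)C[C-:5]([CH:8]=[CH2:6])[N+:3](C)=[CH2:4]>>C[Si](C)(C)C[C:5]1=[CH:8][CH2:6][CH2:4][N:3]1C`. C5 carries the formal negative charge, and three things hang on it: a trimethylsilylmethyl group, the vinyl carbon C8 and the nitrogen N3. N3 carries the formal positive charge, a methyl group and a double bond to C4, a methylene end. C8 is double-bonded to C6, the second methylene end. So the chain C4, N3, C5, C8, C6 has a methylene at each terminus, and those two carbons are the ones that meet.

As drawn, from left to right, this step is a 1,5-electrocyclisation of a C-vinyl azomethine ylide.

Now read the drawing bond by bond. C4-C6 forms as the new bond. C5-C8 rises to a double bond. N3-C4 drops to a single bond, and C8-C6 drops to a single bond. The trimethylsilylmethyl group and the methyl group on N3 come through as drawn. The product has a five-membered ring with one nitrogen and four carbons in it.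

Anyone planning this step wants one number: how high is the barrier? That word hides some choices, though. From which point is the count started? How far does the number move with the method of calculation? And what does a solvent do to it?

Every figure needs its footing, and here energies are given in electronic energy at ωB97M-V/def2-TZVP//B3LYP-D3(BJ)/def2-SVP in the gas phase, unless something else is named, and a barrier is counted from the reactant at its lowest located minimum. The ring closure faces a barrier of 10.4 kcal/mol in electronic energy above the reactant at its lowest located minimum at ωB97M-V/def2-TZVP//B3LYP-D3(BJ)/def2-SVP in the gas phase.

The path itself begins at a minimum of its own, a second place to start the count. The same saddle point then carries a barrier of 5.3 kcal/mol in electronic energy above the minimum at the reactant end of the path at ωB97M-V/def2-TZVP//B3LYP-D3(BJ)/def2-SVP in the gas phase.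

Next comes the method of calculation, with the structures left alone. Keeping the structures of the saddle point and of the minima on both sides as B3LYP-D3(BJ)/def2-SVP gave them, the barrier in electronic energy above the reactant at its lowest located minimum in the gas phase is 12.2 kcal/mol at B3LYP-D3(BJ)/def2-SVP, 12.8 kcal/mol at B3LYP-D3(BJ)/def2-TZVP, 11.7 kcal/mol at M06-2X/6-31G(d) and 10.4 kcal/mol at ωB97M-V/def2-TZVP. Going from B3LYP-D3(BJ)/def2-SVP to B3LYP-D3(BJ)/def2-TZVP//B3LYP-D3(BJ)/def2-SVP, in electronic energy in the gas phase, moves the barrier, counted from the reactant at its lowest located minimum, by 0.6 kcal/mol, which counts as about the same. In the same way, going from B3LYP-D3(BJ)/def2-SVP to M06-2X/6-31G(d)//B3LYP-D3(BJ)/def2-SVP, in electronic energy in the gas phase, moves the barrier, counted from the reactant at its lowest located minimum, by 0.5 kcal/mol, which counts as about the same.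

The drawn reactant has a plus and a minus on the neighbouring atoms N3 and C5, and the drawn product has neither. What does a surrounding solvent do to the barrier? Going from the gas phase to a conductor-like polarizable continuum model of acetonitrile at B3LYP-D3(BJ)/def2-SVP, in electronic energy, moves the barrier, counted from the reactant at its lowest located minimum, by 0.2 kcal/mol, which counts as about the same, and going from the gas phase to the SMD (solvation model based on density) continuum model of acetonitrile at B3LYP-D3(BJ)/def2-SVP, in electronic energy, moves the barrier, counted from the reactant at its lowest located minimum, by 0.6 kcal/mol, which counts as about the same. In turn, going from the gas phase to a conductor-like polarizable continuum model of toluene at B3LYP-D3(BJ)/def2-SVP, in electronic energy, moves the barrier, counted from the reactant at its lowest located minimum, by 0.0 kcal/mol, which counts as about the same, and going from the gas phase to the SMD (solvation model based on density) continuum model of toluene at B3LYP-D3(BJ)/def2-SVP, in electronic energy, moves the barrier, counted from the reactant at its lowest located minimum, by 0.4 kcal/mol, which counts as about the same.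

That leaves the end of the path, the ring `CN1CCC=C1C[Si](C)(C)C`. The ring closure has a -52.1 kcal/mol reaction energy in electronic energy between the minima at the two ends of the path at ωB97M-V/def2-TZVP//B3LYP-D3(BJ)/def2-SVP in the gas phase. This step also has a -44.8 kcal/mol reaction energy in electronic energy between the minima at the two ends of the path at B3LYP-D3(BJ)/def2-SVP in the gas phase.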